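The forecaster's first thought on seeing these structures was that the nitrogen-rich ring should be the electron acceptor. Let me put the step in front of you, as drawn: `c1ccc(-[c:4]2nc[cH:1][n:6][n:7]2)cc1.CC[C:3]#[CH:8]>>CC[c:3]1[c:4](-c2ccccc2)nc[cH:1][cH:8]1.[N:6]#[N:7]`. Read the left side of the arrow. You have a six-membered ring with three nitrogen atoms. C4 carries the phenyl group, N7 is bonded to C4, and N6 is bonded to both N7 and C1. Beside it stands a terminal alkyne: C8 carries the hydrogen and C3 carries the ethyl group. On the right you find a new six-membered ring with one nitrogen atom, the ethyl group on C3 and the phenyl group on C4, and next to it dinitrogen.

As drawn, from left to right, this step is a Diels-Alder reaction of a triazine or pyridazine with an alkyne in which dinitrogen leaves in the same kinetic step.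

From the saddle point the path followed at this level leads down to the aromatic ring and N2 and passes the bicyclic adduct's geometry without stopping at a minimum.

Let us fix the names now: partner A is `c1ccc(-[c:4]2nc[cH:1][n:6][n:7]2)cc1`, which bears C1, C4, N6 and N7, and partner B is `[CH:8]#[C:3]CC`, which bears C3 and C8. Which bonds change? C4-C3 and C1-C8 form, and C4-N7 and N6-C1 break.

Now follow the forecaster, who had only these drawings. How high is the climb? The forecaster reasoned that the ethyl group should make the alkyne only a weak donor. It inferred a number for the barrier from that. What about the two new bonds? The forecaster expected C1-C8 to be the more advanced one, with an unsubstituted ring carbon meeting the terminal alkyne carbon. It reasoned that C4-C3 should trail, with the phenyl group on C4 and the ethyl group on C3. It guessed a length for C1-C8 from that picture. And the bonds that break? The forecaster assumed that the loss of dinitrogen should trail the bond formation. It expected C4-N7 to be only slightly stretched at the saddle point, with the rupture coming mainly beyond it. What would the whole transition state look like? The forecaster judged it to be early, from long forming bonds, slightly stretched breaking bonds and a large energy release pulling the saddle toward the reactant side.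

Now turn to the calculation. Unless something else is named, an energy here is an electronic energy at ωB97M-V/def2-TZVP on geometries from B3LYP-D3(BJ)/def2-SVP in the gas phase, and a barrier is counted from the separated molecules. Over the whole step you are looking at a -95.6 kcal/mol reaction energy in electronic energy between the separate, relaxed molecules of the two sides at ωB97M-V/def2-TZVP//B3LYP-D3(BJ)/def2-SVP in the gas phase. And the climb? One figure for it is a barrier in electronic energy above the separated molecules at B3LYP-D3(BJ)/def2-SVP in the gas phase that comes to 19.1 kcal/mol. The figure to keep in mind is a barrier in electronic energy above the separated molecules at ωB97M-V/def2-TZVP//B3LYP-D3(BJ)/def2-SVP in the gas phase that comes to 23.4 kcal/mol. The blind forecast of 26.0 kcal/mol for the barrier in electronic energy above the separated molecules at ωB97M-V/def2-TZVP//B3LYP-D3(BJ)/def2-SVP in the gas phase was 2.6 kcal/mol too high.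

You can split the climb into two kinds of term, the cost of bending each partner and the interaction between them. The 20.9 kcal/mol of electronic energy to distort partner A, the 13.7 kcal/mol of electronic energy to distort partner B and the electronic interaction energy of -15.5 kcal/mol between them add up to the barrier of 19.1 kcal/mol in electronic energy above the separated molecules at B3LYP-D3(BJ)/def2-SVP in the gas phase. Compare the two partners: the electronic distortion energy of partner A at B3LYP-D3(BJ)/def2-SVP in the gas phase, 20.9 kcal/mol, is larger than that of partner B, 13.7 kcal/mol. Which frontier orbitals face each other across the narrow gap? The gap from the HOMO of partner B to the LUMO of partner A at B3LYP-D3(BJ)/def2-SVP, 5.1 eV, is smaller than the gap from the HOMO of partner A to the LUMO of partner B at B3LYP-D3(BJ)/def2-SVP, 7.5 eV. What about the charge that moves? Bond orders are Wiberg bond orders in the IAO basis and charges are IAO charges, at B3LYP-D3(BJ)/def2-SVP. Partner A has taken up 0.08 e of charge at the transition state, and partner B has given up 0.08 e of charge at the transition state.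

Now look at the saddle point itself. The optimised structure has a single imaginary frequency of 512i cm-1. What moves in that mode? C1-C8 makes up 73% of the stretching of the four forming and breaking bonds in the imaginary mode, and C4-C3 makes up 24% of the stretching of the four forming and breaking bonds in the imaginary mode.

Take the lengths one bond at a time. For the new bond from C1 to C8 you have C1-C8 measuring 1.39 Å at the product end of the path and C1-C8 measuring 1.99 Å at the transition state. The forecast of 2.15 Å for C1-C8 was 0.16 Å too long. Its neighbour across the ring comes in with C4-C3 measuring 2.40 Å. Next, go to the bond from C4 to N7, where you read C4-N7 measuring 1.34 Å at the reactant end of the path and C4-N7 measuring 1.38 Å at the transition state. The forecast of 1.40 Å for C4-N7 was 0.02 Å too long, which counts as a hit. And the other bond to the leaving nitrogen pair? C4-N7 at the transition state, 1.38 Å, and N6-C1, 1.39 Å, are about the same.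

How do the bonds run in sequence along the path? Along the path C1-C8 changes before C4-N7, and along the path N6-C1 and C4-N7 change together. Finally, ask how far each bond has come. C1-C8 has covered 31% of the way to its product bond order at the transition state, and C4-C3 has covered 19% of the way to its product bond order. N6-C1 has covered 18% of the way to its product bond order, and C4-N7 has covered 13% of the way to its product bond order. On average the four forming and breaking bonds stand at 20% of their change in bond order. The blind forecast that the transition state would be early holds: the saddle point is early.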